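On the left of `CNC[CH2:1][CH2:9][OH:3]>>[H]/[O+:3]=[C-:9]\[H].CNC[CH3:1]` stands an amino alcohol: a straight chain of three carbons with a hydroxyl group at one end and a methylamino group at the other. The reacting carbon C9 is the chain end. It carries O3, with the hydrogen on that oxygen, and two hydrogens of its own, one of them H9. Its neighbour C1 is the middle carbon of the chain, a methylene carbon with two hydrogens. Beyond C1 lies a further methylene carbon, and that carbon bears the nitrogen, which carries a methyl group and a hydrogen. What is called its class here: steps of two public data sets, computed anew, whose bonds form, break and change in order between the same elements and in the same pattern as this one's.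

One molecule goes in and two come out. Two bonds break and one forms. H9 passes from C9 to C1: C9-H9 breaks and C1-H9 forms. In the same step C9-C1 breaks, and this severs the chain between its end carbon and its middle carbon. C9-O3 rises to a double bond as drawn. The nitrogen, its methyl group and the hydrogen on O3 stand outside the list of changing bonds. At the saddle point C1, C9 and H9 form a ring of three atoms, and C9-O3 lies outside that ring.

The small product, `[H]/[C-:9]=[O+:3]\[H]`, is a one-carbon fragment: C9 now bears a single hydrogen and a formal negative charge, and O3 bears a formal positive charge, the two charges cancelling. In the other product, `[CH3:1]CNC`, C1 is now a methyl carbon holding the former H9, the end of an ethyl group on the nitrogen.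

The geometries come from B3LYP-D3(BJ)/def2-SVP; the barriers, electronic energies in the gas phase, count from the minimum at the reactant end of the path. Between B3LYP/def2-SVP and B3LYP-D3(BJ)/def2-SVP this step's barrier moves by -0.5 kcal/mol: from 81.4 kcal/mol to 80.9 kcal/mol. In its class, 223 steps computed alike, the same change comes to -0.3 kcal/mol in the median and to between -0.6 kcal/mol and +0.2 kcal/mol in eight of ten: this step lies inside that span. Between B3LYP/def2-SVP and B3LYP-D3(BJ)/def2-SVP the class's median move is small, -0.3 kcal/mol: on a next step of this class computed alike it is the allowance that counts: 0.5 kcal/mol around the barrier at B3LYP/def2-SVP with the median added, as in eight of ten or more of these steps. For this step the sum is 81.1 kcal/mol and the barrier at B3LYP-D3(BJ)/def2-SVP 80.9 kcal/mol: 0.2 kcal/mol apart, within the allowance; taken as it is, the barrier at B3LYP/def2-SVP misses that at B3LYP-D3(BJ)/def2-SVP by 0.5 kcal/mol; this step is one of the 223 steps counted.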